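`C[C:9](C)=[CH:3]C1OCCO1.C[C:4](=[O:1])[O:10][OH:2]>>C[C:9]1(C)[C@@H:3](C2OCCO2)[O:2]1.C[C:4]([OH:1])=[O:10]`

`C[C:9](C)=[CH:3]Br.C[C:4](=[O:1])[O:10][OH:2]>>C[C:9]1(C)[C@@H:3](Br)[O:2]1.C[C:4]([OH:1])=[O:10]`

Read from left to right, both reactions drawn here are of one class: each is an epoxidation of an alkene by a peracid (the Prilezhaev reaction).

What stays the same in both reactions: the oxidant is peracetic acid, with C4 as its carbonyl carbon, O1 as the carbonyl oxygen, O10 as the oxygen joining C4 to O2, and H2 on O2. Part of the alkene stays too: C9 carries two methyl groups and is double-bonded to C3, and C3 carries one hydrogen. In both the 1,3-dioxolan-2-yl member and the bromo member, O2 is handed to the alkene: C9-O2 and C3-O2 form, closing a three-membered ring. O2-O10 breaks, O2-H2 breaks, and H2-O1 forms. C9-C3 drops to a single bond, C4-O1 drops to a single bond, and O10-C4 rises to a double bond. The one change is the group on C3, an atom that gains a bond to O2. The bromo member has a bromine atom there; the 1,3-dioxolan-2-yl member has a five-membered ring of three carbons and two oxygens, attached through the carbon between the two oxygens. Products: an epoxide with two methyl groups on C9 and the varied group on C3, plus acetic acid, with the former H2 on O1.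

Electronic energy and the gas phase apply to every barrier here; the geometries come from B3LYP-D3(BJ)/def2-SVP for both levels; a gap is called only where it is larger than 1.0 kcal/mol; the zero of both barriers is the separated molecules.

At M06-2X/def2-TZVP one finds a barrier of 22.7 kcal/mol for the 1,3-dioxolan-2-yl member and of 29.0 kcal/mol for the bromo member; between the two lies a gap of 6.3 kcal/mol, the 1,3-dioxolan-2-yl member being the lower.

At ωB97M-V/def2-TZVP the calculation gives 19.2 kcal/mol for the 1,3-dioxolan-2-yl member and 24.9 kcal/mol for the bromo member; the gap is 5.7 kcal/mol, and the lower barrier is the 1,3-dioxolan-2-yl member's.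

From M06-2X/def2-TZVP to ωB97M-V/def2-TZVP the 1,3-dioxolan-2-yl member's barrier moves by -3.5 kcal/mol and the bromo member's by -4.1 kcal/mol; the gap between the two, counted as the bromo member's barrier less the 1,3-dioxolan-2-yl member's, changes from +6.3 kcal/mol to +5.7 kcal/mol, by 0.6 kcal/mol.

For the 570 pairs counted in this class, which 412 reactions make up, barriers move by 4.1 kcal/mol in the median, gaps by 0.2 kcal/mol, each taken without its sign; in eight of ten pairs the gap moves by 0.5 kcal/mol at most; where the gap is called at M06-2X/def2-TZVP, in 443 pairs, the order holds at ωB97M-V/def2-TZVP in 422, turns in none and is too close to call in 21; this pair is one of those counted.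

As for a further pair of this class, the gap at M06-2X/def2-TZVP stands for the gap at ωB97M-V/def2-TZVP, give or take 0.5 kcal/mol in eight cases of ten; a single barrier is another matter: its median move, 4.1 kcal/mol, is at least twice the gap's, 0.2 kcal/mol; what is counted is what the change of level does to a pair's gap, not the error of either level.

The gap of this pair moves by 0.6 kcal/mol, which lies beyond the 0.5 kcal/mol that covers eight cases of ten; and the order stands: the lower barrier is the 1,3-dioxolan-2-yl member's at M06-2X/def2-TZVP and at ωB97M-V/def2-TZVP.

How often such an estimate holds was counted on some computed cases of the class; for further cases it may hold less often.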